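`N#Cc1cccc([C:3](=[CH2:6])[N-:1][N+:4]#[C:9]c2ccccc2)c1`

The bonds C9-C6, N1-C3, C9-N4 and C3-C6 have to change in `N#Cc1cccc([C:3](=[CH2:6])[N-:1][N+:4]#[C:9]c2ccccc2)c1>>N#Cc1cccc([C:3]2=[N:1][N:4]=[C:9](c3ccccc3)[CH2:6]2)c1`: how does each change, and how is the barrier of this step corrected between two kinds of energy?

The step drawn here, read from left to right, is a 1,5-electrocyclisation of an N-vinyl nitrile imine.

The reactant, with its labels, is `N#Cc1cccc([C:3](=[CH2:6])[N-:1][N+:4]#[C:9]c2ccccc2)c1`. Its reacting atoms form an open chain: C6, C3, N1, N4, C9. C6 is a terminal methylene carbon with two hydrogens, joined by a double bond to C3. C3 carries a benzene ring with a cyano group in the meta position, and its third bond runs to N1. N1 bears a formal negative charge and is singly bonded to N4. N4 bears a formal positive charge and is triply bonded to C9. C9 carries an unsubstituted phenyl ring.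

One bond is made: C9-C6 forms between the two ends of the chain. No bond breaks as drawn; three bonds change their order instead. N1-C3 rises to a double bond. C9-N4, a triple bond in the reactant, drops to a double bond. C3-C6 drops to a single bond. The nitrogen-nitrogen bond is drawn single on both sides of the arrow, and the cyano group and both aromatic rings stay as they are.

The product `N#Cc1cccc([C:3]2=[N:1][N:4]=[C:9](c3ccccc3)[CH2:6]2)c1` has a new five-membered ring of three carbons and two adjacent nitrogens. C6 is now its methylene member, bound to C3 and C9, C3 bears the cyano-substituted ring, C9 bears the phenyl ring, and both formal charges are gone.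

Counted from the reactant at its lowest located minimum; in this class one molecule passes through the saddle point; all at B3LYP-D3(BJ)/def2-SVP in the gas phase, the geometries and harmonic frequencies too. Vibrations keep half a quantum each even at absolute zero: the zero-point energy; its change on the way to the saddle point goes into the barrier. In electronic energy 16.5 kcal/mol, with zero-point energy 15.9 kcal/mol: this reaction's correction comes to -0.6 kcal/mol. Over 99 counted reactions of the class: a median of -0.7 kcal/mol, -0.8 kcal/mol to -0.5 kcal/mol for four in five. What to try on a further reaction of the class: take off 0.7 kcal/mol, allow a margin of 0.2 kcal/mol; at least four cases in five stayed inside that. Here: 16.5 kcal/mol less 0.7 kcal/mol leaves 15.8 kcal/mol, against 15.9 kcal/mol computed: 0.1 kcal/mol apart, inside the margin.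

How often such an estimate holds was counted on some computed cases of the class; for further cases it may hold less often.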